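`c1c(ccc(c1)C(N(C[CH:7]=[CH2:5])c1ccnc(C(=O)C2CCN(CC2)C)[c:4]1)=O)F`

The bonds at stake are C5-C4, which has to be made, and C5-C7, the double bond of the allyl group, in this drawing: `c1c(ccc(c1)C(N(C[CH:7]=[CH2:5])c1ccnc(C(=O)C2CCN(CC2)C)[c:4]1)=O)F>>c1cc(C(N2c3ccnc(C(=O)C4CCN(CC4)C)[c:4]3[CH2:5][CH:7]C2)=O)ccc1F`. C5-C4 forms, and C5-C7 becomes single. No drawn bond breaks outright. As drawn, the step is a six-membered ring closure by an aryl radical onto an allyl group.

What sits around these atoms? C4 is a carbon of the pyridine ring that carries no hydrogen, and it lies between the carbon with the ketone group and the carbon with the amide nitrogen. That nitrogen also bears the fluorobenzoyl group. C5 is the terminal methylene of the allyl group. C7 is its inner carbon, joined through a further methylene to the amide nitrogen, and in the product C7 carries the unpaired electron.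

Two things have to be known about the saddle point. How close does C5 stand to C4 there, and what has become of C5-C7? For comparison, the reactant has C5-C7 measuring 1.32 Å at the start of the path. The transition state shows C5-C4 of length 2.38 Å at the saddle, beside C5-C7 of length 1.34 Å at the transition state. And the product? Its computed structure shows C5-C4 measuring 1.51 Å at the end of the path and a C5-C7 distance of 1.49 Å at the product end of the path.

Two questions remain open: how large is the barrier, and where does the step end? Now the energies: the measure is gas-phase electronic energy, from the minimum at the start of the path. The origin of both geometries and energies is a neural network potential named OrbMol v2. For this step the calculation finds a barrier of 2.5 kcal/mol. The step comes with a -41.1 kcal/mol reaction energy, from one end of the path to the other. A single initial conformer lies behind the barrier. The potential stands in for ωB97M-V with def2-TZVPD.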